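`C[C:1](=[O:9])[CH:4]=[C:8]=[O:3].C/[N:7]=[CH:2]/c1ccc(F)cc1`

The forecaster's first thought on seeing the structures would run like this: the ketene carbon C8 should be the electrophilic site of the whole system. The forecaster reasoned that the lone pair on the imine nitrogen N7 could reach C8 directly, and it reasoned that this pairing should shape the opening of the path. C8-N7 was therefore expected to be a short contact at the transition state. The forecaster thought the acetyl oxygen O9 a weak nucleophile, and it thought that C2 would not yet be much of an electrophile at that point. O9-C2 was thus expected to be the long contact of the pair. On the energy side, the forecaster argued that the methyl group on nitrogen should make the imine a better nucleophile. The forecaster judged the ketene a high-energy cumulene, and it expected the product to be stabilised by its amide and enol ether units. The forecaster concluded that the reaction should release a lot of energy, that the transition state should come early, and that the barrier should be low.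

Now the bookkeeping, for my own later use. The reaction is `C[C:1](=[O:9])[CH:4]=[C:8]=[O:3].C/[N:7]=[CH:2]/c1ccc(F)cc1>>C[C:1]1=[CH:4][C:8](=[O:3])[N:7](C)[C@@H:2](c2ccc(F)cc2)[O:9]1`. In the naming used from here on, partner A is `C[C:1](=[O:9])[CH:4]=[C:8]=[O:3]`, which bears C1, O3, C4, C8 and O9, and partner B is `C/[N:7]=[CH:2]/c1ccc(F)cc1`, which bears C2 and N7. As drawn, two bonds form, O9-C2 and C8-N7, and a six-membered ring closes. In the drawings C1-C4 rises to a double bond. O9-C1, C4-C8 and C2-N7 each go from double to single in the product as drawn.

Geometry comes next. For the oxygen end, the optimised saddle point has an O9-C2 distance of 3.08 Å at the transition state, against an O9-C2 distance of 1.43 Å at the product end of the path. On that contact, the blind forecast of 2.55 Å for O9-C2 at the transition state came out 0.53 Å too short. The nitrogen end shows a C8-N7 distance of 2.34 Å, to be set beside a C8-N7 distance of 1.39 Å at the product end of the path. The blind forecast of 1.90 Å for C8-N7 at the transition state came out 0.44 Å too short.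

How far have the bonds come at that geometry? A convention to fix beforehand: bond orders are Wiberg bond orders in the IAO basis and charges are IAO charges, at B3LYP-D3(BJ)/def2-SVP. In these terms O9-C2 has covered 0% of the way to its product bond order at the transition state, and C8-N7 has covered 14% of the way to its product bond order. As an overall measure, the two forming bonds have made 7% of their change in bond order on average. Where the saddle point sits on the path: the blind forecast that the transition state would be early holds: the saddle point is early.

Charge flow between the fragments is worth a line in the notes: partner B has given up 0.13 e of charge at the transition state. At the two atoms of the nitrogen contact, the calculation has -0.28 e on N7 at the reactant end of the path and -0.21 e on N7 at the transition state. C8 carries 0.50 e on C8 at the reactant end of the path and 0.46 e on C8 at the transition state.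

Last, the energies, and the convention for them: barriers are counted from the complex of the two partners; unless something else is named they are given in electronic energy, in the gas phase, at ωB97M-V/def2-TZVP//B3LYP-D3(BJ)/def2-SVP. Between the ends of the path the calculation finds a reaction energy in electronic energy between the minima at the two ends of the path at ωB97M-V/def2-TZVP//B3LYP-D3(BJ)/def2-SVP in the gas phase that comes to -28.0 kcal/mol. The climb itself is a barrier in electronic energy above the complex of the two partners at ωB97M-V/def2-TZVP//B3LYP-D3(BJ)/def2-SVP in the gas phase that comes to 8.2 kcal/mol. For that quantity, the blind forecast of 8.0 kcal/mol for the barrier in electronic energy above the complex of the two partners at ωB97M-V/def2-TZVP//B3LYP-D3(BJ)/def2-SVP in the gas phase came out 0.2 kcal/mol too low, which counts as a hit.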